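`CCC/[C:3](C)=[S+:8]/[O-:6].CO[C:4]#[CH:7]>>CCC[C@@:3]1(C)[S:8][O:6][CH:7]=[C:4]1OC`

`CCC/[C:3](C)=[S+:8]/[O-:6].FC(F)(F)[C:4]#[CH:7]>>CCC[C@@:3]1(C)[S:8][O:6][CH:7]=[C:4]1C(F)(F)F`

Read from left to right, both reactions drawn here are of one class: each is a 1,3-dipolar cycloaddition of a sulfine (a thiocarbonyl oxide) to an alkyne.

Same in the methoxy member and the trifluoromethyl member: the sulfine. C3 carries a methyl and a propyl group and is double-bonded to S8, and S8 carries O6; as drawn, S8 has a formal plus charge and O6 a formal minus charge. Its partner in each case is a terminal alkyne, C4 triple-bonded to C7, with a hydrogen on C7. Two bonds form, C3-C4 and O6-C7, and no bond is drawn as breaking outright. C3-S8 drops to a single bond, and C4-C7 goes from triple to double. The one change sits on C4: it bears the methoxy group in the methoxy member, attached through its oxygen, and the trifluoromethyl group in the trifluoromethyl member, attached through its carbon. The varied group therefore stands directly on a reacting atom, the one that gains the new bond to C3. Each product is a neutral five-membered ring, running C3, S8, O6, C7, C4, with sulfur and oxygen adjacent. C3 is now a ring carbon carrying the methyl and propyl groups, and the C4-C7 double bond holds the varied group on C4 and the hydrogen on C7.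

The two barriers have the same kind of zero: the separated molecules; no lower barrier is named where the two lie within 1.0 kcal/mol; the numbers compared are electronic energies at B3LYP-D3(BJ)/def2-SVP; both media use one set of geometries, optimised in the gas phase.

In the gas phase one finds a barrier of 14.0 kcal/mol for the methoxy member and of 9.0 kcal/mol for the trifluoromethyl member: the trifluoromethyl member has the lower barrier, by 5.0 kcal/mol.

The methoxy member's barrier stands at 16.2 kcal/mol and the trifluoromethyl member's at 10.9 kcal/mol in a conductor-like polarizable continuum model of toluene; the trifluoromethyl member's is the lower by 5.3 kcal/mol.

The barriers move by +2.2 kcal/mol for the methoxy member and by +1.9 kcal/mol for the trifluoromethyl member between the gas phase and the conductor-like model of toluene; the gap, the trifluoromethyl member's barrier less the methoxy member's, goes from -5.0 kcal/mol to -5.3 kcal/mol: a move of 0.3 kcal/mol.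

Taking the counted pairs of the class together, 613 pairs of 496 reactions, the sizes of the moves have these medians: 1.7 kcal/mol for a barrier, 0.2 kcal/mol for a gap; for eight of ten gaps the move is 0.5 kcal/mol or less; where the gap is called in the gas phase, in 310 pairs, the order holds in the conductor-like model of toluene in 271, turns in none and is too close to call in 39; this pair is one of those counted.

Should a further pair of this class come up, carry the gap over from the gas phase to the conductor-like model of toluene unchanged and allow 0.5 kcal/mol, which covers eight cases of ten; a barrier by itself moves by 1.7 kcal/mol in the median, at least twice as far as a gap (0.2 kcal/mol); these numbers leave aside how near the continuum model comes to the truth.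

This pair's gap moves by 0.3 kcal/mol, within the allowance of 0.5 kcal/mol; the trifluoromethyl member has the lower barrier in the gas phase and in the conductor-like model of toluene alike: the order holds.

How often such an estimate holds was counted on some computed cases of the class; for further cases it may hold less often.

A basis as small as def2-SVP describes oxidised sulfur poorly. B3LYP-D3(BJ)/def2-SVP puts the gas-phase barriers too low: on the same geometries ωB97M-V/def2-TZVP gives 24.1 kcal/mol for the methoxy member and 19.5 kcal/mol for the trifluoromethyl member.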